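`C[C:8]#[N+:9][N-:1]/[C:6](C)=[N:3]/c1ccc(F)cc1`

Reading the drawing: a methyl group sits on C8, and C8 is triple-bonded to N9, which carries a formal plus charge. N9 is joined to N1, which carries a formal minus charge. N1 is bonded to C6, which bears the second methyl group and is double-bonded to N3. N3 carries a fluorophenyl group, with the fluorine para to N3. The reaction as drawn is `C[C:8]#[N+:9][N-:1]/[C:6](C)=[N:3]/c1ccc(F)cc1>>C[c:8]1[n:9][n:1][c:6](C)[n:3]1-c1ccc(F)cc1`. The step drawn here, read from left to right, is a ring closure of an N-imidoyl nitrile imine to a 4H-1,2,4-triazole. The open chain of the reactant runs from C8 through N9, N1 and C6 to N3. C8-N3 is the new bond, and it closes a ring of five members. In a Kekulé drawing of the product, C8-N9 is a double bond where the reactant has a triple bond. N1-C6 rises to a double bond, and C6-N3 drops to a single bond. N3 now bears C6, C8 and the fluorophenyl group, C8 bears its methyl group, N3 and N9, and the formal charges on N9 and N1 are gone. Measured from the reactant at its lowest located minimum, the two barriers share one level, B3LYP-D3(BJ)/def2-SVP in the gas phase, which also gave geometries and harmonic frequencies; in this class one molecule passes through the saddle point. The energy that vibrations keep at absolute zero, the zero-point energy, differs between starting point and saddle point: that difference is added to the electronic barrier. This step has an electronic barrier of 5.2 kcal/mol; with zero-point energy it stands at 4.7 kcal/mol: a correction of -0.5 kcal/mol. Among 33 steps of this class the correction runs from -0.7 kcal/mol to -0.4 kcal/mol in four cases of five, with -0.5 kcal/mol as its median; the step told here lies inside that range. For a further step of the class: its electronic barrier less 0.5 kcal/mol, margin 0.2 kcal/mol: enough in at least four of five counted steps. For this step the median correction gives 4.7 kcal/mol, the computed barrier 4.7 kcal/mol: a gap of 0.0 kcal/mol, inside the margin.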